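`[Pd+:5](<-[OH:6][B-:1](O)([c:2]1cccs1)O)(<-[P:4](c1ccccc1)(c1ccccc1)c1ccccc1)[c:3]1nc(n2c1cnn(c2=O)CC=C)Cc1ccccc1`

Next to Pd5 sit C3 of a fused ring system bearing benzyl and allyl arms and the hydroxyl oxygen O6 of a borate, in the step `[Pd+:5](<-[OH:6][B-:1](O)([c:2]1cccs1)O)(<-[P:4](c1ccccc1)(c1ccccc1)c1ccccc1)[c:3]1nc(n2c1cnn(c2=O)CC=C)Cc1ccccc1>>[Pd:5](<-[P:4](c1ccccc1)(c1ccccc1)c1ccccc1)([c:2]1cccs1)([c:3]1c2cnn(CC=C)c(n2c(Cc2ccccc2)n1)=O)<-[OH:6][B:1](O)O`. The step is the transmetalation of an aryl boronate to palladium. Pd5 carries triphenylphosphine through P4. The origin of energies and structures is OrbMol v2 (a neural network potential). Boron B1 holds three hydroxyl oxygens, one of them O6, together with the thienyl ring through C2. C2 already touches Pd5 at the start, though the drawing shows no bond between the two. The bond Pd5-C2 is completed, and C2-B1 is lost.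

The forecaster read the start as a tight internal ion pair, a cationic palladium centre held to a borate through O6, with C2 already leaning onto the metal opposite P4, and judged that little reorganisation remained. It took the electron-rich thienyl group and the weak, nucleophilic carbon-boron bond of the borate as signs of an easy step. It then allowed that the ring closed by Pd5, O6, B1 and C2 carried some strain and that C2 sat poorly opposite the phosphine, which kept the barrier from vanishing. The loss of charge separation, it reasoned, made the step clearly downhill, although boric acid was a weak donor opposite the strongly donating C3 and gave back part of the gain. It placed the saddle point early to middling, with the forming bond already short and the breaking bond stretched only moderately.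

The potential was built to copy ωB97M-V in def2-TZVPD. The two bonds that change at C2 come first. At the top of the barrier Pd5-C2 reads 2.12 Å; it is 2.35 Å in the starting form and 2.04 Å in the final form. C2-B1 is 1.65 Å in the starting form and 2.03 Å at the top of the barrier. On the forming bond at the saddle point the forecaster said 2.20 Å, which is 0.08 Å too long. On the breaking bond at the saddle point the forecaster named 1.85 Å, which is 0.18 Å too short. The angles around the metal come next. At the top of the barrier the four atoms on Pd5 pair off, C2 across from P4 and O6 across from C3. The angle P4-Pd5-C2 is 179° at the top of the barrier and 174° in the final form. At the top of the barrier the angle C3-Pd5-C2 comes to 95°; it is 105° in the starting form and 89° in the final form. The bonds to the two donors that stay on the metal follow. In the starting form Pd5-P4 is 2.24 Å, at the top of the barrier 2.29 Å, in the final form 2.34 Å. Pd5-O6 moves from 2.12 Å in the starting form to 2.15 Å at the top of the barrier. Boron is followed through its three oxygens. In the starting form the total of the angles between the oxygens at B1 is 331°, at the top of the barrier 345°, in the final form 360°.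

What does the energy profile give? Values are gas-phase electronic energy, measured from the starting minimum. The computation shows a 10.4 kcal/mol barrier. The path was traced from one starting conformer. The guess for the barrier, 9.0 kcal/mol, turned out 1.4 kcal/mol too low. The end lies 6.3 kcal/mol below the start. The profile also holds 16.7 kcal/mol for the reverse step. For end minus start the forecast was -16.0 kcal/mol, 9.7 kcal/mol too low. This is a single step of the cycle, from a complex taken as formed.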